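The same two molecules, `C[N-:2][N+:1]#[C:5]c1ccc([N+](=O)[O-])cc1` and `C[C:9]#[CH:4]`, can join in two ways, and the paths differ in which carbon of the triple bond goes to which atom. In the molecule with the nitrophenyl ring, N2 bears a methyl group and a formal negative charge, N1 bears a formal positive charge and is triply bonded to C5, and C5 bears the para-nitrophenyl ring. In the other molecule, a carbon-carbon triple bond joins C9, which bears a methyl group, to C4, which bears a hydrogen. N2 and C5 are the atoms that take up new bonds, and C9 and C4 are the atoms that they can reach. That leaves two pairings.

On the substituted carbon at carbon path, `C[N-:2][N+:1]#[C:5]c1ccc([N+](=O)[O-])cc1.C[C:9]#[CH:4]>>C[n:2]1[n:1][c:5](-c2ccc([N+](=O)[O-])cc2)[c:9](C)[cH:4]1`, C5-C9 and N2-C4 form. The product, `C[c:9]1[cH:4][n:2](C)[n:1][c:5]1-c1ccc([N+](=O)[O-])cc1`, has the methyl-bearing C9 beside C5 and the hydrogen-bearing C4 on N2. On the substituted carbon at nitrogen path, `C[N-:2][N+:1]#[C:5]c1ccc([N+](=O)[O-])cc1.C[C:9]#[CH:4]>>C[n:2]1[n:1][c:5](-c2ccc([N+](=O)[O-])cc2)[cH:4][c:9]1C`, C5-C4 and N2-C9 form. That product, `C[c:9]1[cH:4][c:5](-c2ccc([N+](=O)[O-])cc2)[n:1][n:2]1C`, has the hydrogen-bearing C4 beside C5 and the methyl-bearing C9 on N2, with two methyl groups on neighbouring ring atoms. Both products contain a five-membered ring of N1, N2, C5, C4 and C9, and N1 bears no substituent in either. Neither drawn product keeps a triple bond.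

Three things are open. What do the new bonds look like at each transition state? How high is each barrier? Which pairing does the calculation favour, and by what margin?

Bond orders give a second measure beside the distances at each transition state, and the bond orders are of Wiberg's kind, in the IAO basis, at B3LYP-D3(BJ)/def2-SVP. Take the pairing of C5 with C9 and of N2 with C4. The optimised structure has 2.36 Å for C5-C9 and 2.35 Å for N2-C4 at the transition state of the substituted carbon at carbon path. C5-C9 has made 17% of its change in bond order, and N2-C4 has made 17% of its change in bond order.

Now the other pairing, of C5 with C4 and of N2 with C9. Here the reacting atoms form a ring of five atoms, with 2.30 Å for C5-C4 and 2.53 Å for N2-C9 at the transition state of the substituted carbon at nitrogen path. C5-C4 has made 17% of its change in bond order, and N2-C9 has made 12% of its change in bond order.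

Distances and bond orders describe the two saddle points, and the energies come next. Unless the sentence names something else, read every energy as electronic energy at ωB97M-V/def2-TZVP on geometries from B3LYP-D3(BJ)/def2-SVP in the gas phase and every barrier as measured from the separated molecules. Both paths share their starting molecules, and one comparison gives both barriers. In the calculation, going from the substituted carbon at nitrogen path to the substituted carbon at carbon path raises the barrier in electronic energy above the separated molecules at ωB97M-V/def2-TZVP//B3LYP-D3(BJ)/def2-SVP in the gas phase by 1.2 kcal/mol, from 6.9 kcal/mol to 8.1 kcal/mol. On that comparison, the substituted carbon at nitrogen path is favoured over the substituted carbon at carbon path, of the paths computed.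

What sets the two transition states apart? Where do they stand along their paths? The transition state is early in both paths. And how do the two new bonds of the substituted carbon at carbon path stand against each other? N2-C4 and C5-C9 are about equally far along at the transition state of the substituted carbon at carbon path.

The two products differ in where the methyl-bearing carbon ends up, and the calculation compares them as well: the reaction energy in electronic energy between the separate, relaxed molecules of the two sides at ωB97M-V/def2-TZVP//B3LYP-D3(BJ)/def2-SVP in the gas phase on the substituted carbon at carbon path, -114.3 kcal/mol, is higher than that on the substituted carbon at nitrogen path, -117.2 kcal/mol. One more comparison takes the barriers from the geometry calculation itself. The barrier in electronic energy above the separated molecules at B3LYP-D3(BJ)/def2-SVP in the gas phase on the substituted carbon at nitrogen path, 4.4 kcal/mol, is lower than that on the substituted carbon at carbon path, 6.2 kcal/mol.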